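The rearrangement `C/[N:8]=[CH:2]/[C:9](=[O:3])[NH2:6]>>C[N:8]([CH:2]=[C:9]=[O:3])[NH2:6]` can be read from its structures, starting with what stands at the reacting atoms: a methyl group on N8, one hydrogen on C2, and on C9 the oxygen O3 and the nitrogen N6, which bears two hydrogens. A nitrogen-nitrogen bond forms, a carbon-nitrogen bond breaks, a carbon-carbon single bond becomes a double bond and a carbon-nitrogen double bond becomes a single bond: this pattern the step shares with the other members of its class, steps that start from one molecule, all from a public data set, all recomputed at one level. For the class it counts which bonds change and which of them share an atom, nothing else in the molecule; no member has more than 9 non-hydrogen atoms. The reactant is an imine whose carbon C2 bears a primary amide group; it is neutral as drawn and has six non-hydrogen atoms, and the product is an isomer of it. N6 is the atom common to the two bonds that are made and lost: C9-N6 breaks, and N6-N8 forms as a new bond. N8 and C2 are joined by a double bond in the reactant, and C2-N8 drops to a single bond. C2 and C9 are joined by a single bond in the reactant, and C9-C2 rises to a double bond. C9 is common to C9-N6 and C9-C2, and N8 is common to N6-N8 and C2-N8. At the saddle point N6, N8, C2 and C9 form a ring of four atoms, and O3 lies outside it. The product `C[N:8]([NH2:6])[CH:2]=[C:9]=[O:3]` is a ketene: C9 now bears C2 and O3 alone, C2 bears one hydrogen and N8, and N8 bears the methyl group and the amino group N6. B3LYP-D3(BJ)/def2-SVP for energies, geometries and harmonic frequencies alike, an ideal gas at 298.15 K and 1 atm; in this class one molecule passes through the saddle point, and barriers count from the minimum at the reactant end of the path. The Gibbs free energy of activation is the electronic barrier plus the changes in zero-point energy and thermal enthalpy, plus the entropy term, which is minus the temperature times the change in entropy. -1.4 kcal/mol: that is the correction of this step, whose barrier is 93.3 kcal/mol in electronic energy and 91.9 kcal/mol in free energy. Counted over 56 of the class's steps, the correction has a median of -1.5 kcal/mol; the middle four fifths reach from -2.5 kcal/mol to -0.6 kcal/mol; the step told here lies inside that range. For a further step of the class: its electronic barrier less 1.5 kcal/mol, margin 1.0 kcal/mol: enough in at least four of five counted steps. Checked on this step itself: 91.8 kcal/mol from the rule, 91.9 kcal/mol from the calculation, a distance of 0.1 kcal/mol, inside the margin.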